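`COc1cccc([C@H:3](C)/[CH:7]=[CH:4]\[CH:1]=[CH2:5])c1`

A: C3 carries a methyl group, a hydrogen H3 and an aryl ring with a methoxy group meta to the attachment point. Next to C3 stands C7, the start of a chain C7, C4, C1, C5 that ends in the methylene carbon C5.

B: Draw the whole step.

A: `COc1cccc([C@H:3](C)/[CH:7]=[CH:4]\[CH:1]=[CH2:5])c1>>COc1cccc(/[C:3](C)=[CH:7]/[CH:4]=[CH:1]\[CH3:5])c1`

B: Which bonds change?

A: H3 moves from C3 to C5: H3-C3 breaks and H3-C5 forms. C3-C7 rises to a double bond, C7-C4 drops to a single bond, C4-C1 rises to a double bond and C1-C5 drops to a single bond.

B: Name it.

A: The step drawn here, read from left to right, is a [1,5]-sigmatropic hydrogen shift.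

B: How high would the structures alone put the barrier?

A: The forecaster reasoned that the methyl group and above all the aryl ring on C3 would ease the shift. It thought both would support radical-like character at C3 in the transition state. The meta methoxy group should matter little. The forecaster judged the barrier to lie below that of the unsubstituted parent shift.

B: And the energy of the step?

A: A terminal alkene would give way to a more substituted one conjugated with the ring, and that should make the step exothermic.

B: Fix the convention for the numbers.

A: What follows is electronic energy at ωB97M-V/def2-TZVP on geometries from B3LYP-D3(BJ)/def2-SVP in the gas phase, with each barrier counted from the reactant at its lowest located minimum, wherever nothing else is named. The calculation finds a barrier of 37.6 kcal/mol in electronic energy above the reactant at its lowest located minimum at ωB97M-V/def2-TZVP//B3LYP-D3(BJ)/def2-SVP in the gas phase. The blind forecast of 31.0 kcal/mol for the barrier in electronic energy above the reactant at its lowest located minimum at ωB97M-V/def2-TZVP//B3LYP-D3(BJ)/def2-SVP in the gas phase proved 6.6 kcal/mol too low.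

B: Take the kinds of energy in turn.

A: Zero-point energy brings a barrier of 34.6 kcal/mol in electronic energy with zero-point energy above the reactant at its lowest located minimum at ωB97M-V/def2-TZVP//B3LYP-D3(BJ)/def2-SVP in the gas phase.

B: What is the enthalpy of activation?

A: It is the heat taken up at constant pressure in going from the reactant to the saddle point. For this step the climb comes to a barrier of 33.9 kcal/mol in enthalpy above the reactant at its lowest located minimum at ωB97M-V/def2-TZVP//B3LYP-D3(BJ)/def2-SVP in the gas phase.

B: Free energy?

A: The first treatment yields a barrier of 36.3 kcal/mol in free energy (harmonic, 1 atm) above the reactant at its lowest located minimum at ωB97M-V/def2-TZVP//B3LYP-D3(BJ)/def2-SVP in the gas phase. The other standard state brings a barrier of 36.3 kcal/mol in free energy (harmonic, 1 M) above the reactant at its lowest located minimum at ωB97M-V/def2-TZVP//B3LYP-D3(BJ)/def2-SVP in the gas phase. The treatment of low modes brings a barrier of 35.7 kcal/mol in free energy (low modes after Grimme, 1 atm) above the reactant at its lowest located minimum at ωB97M-V/def2-TZVP//B3LYP-D3(BJ)/def2-SVP in the gas phase. With the other standard state comes a barrier of 35.7 kcal/mol in free energy (low modes after Grimme, 1 M) above the reactant at its lowest located minimum at ωB97M-V/def2-TZVP//B3LYP-D3(BJ)/def2-SVP in the gas phase.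

B: Where else can the count start?

A: At the path itself, which brings a barrier of 34.4 kcal/mol in electronic energy above the minimum at the reactant end of the path at ωB97M-V/def2-TZVP//B3LYP-D3(BJ)/def2-SVP in the gas phase.

B: And where does the step lead?

A: The step has a -4.4 kcal/mol reaction energy in electronic energy between the reactant and the product, each at its lowest located minimum at ωB97M-V/def2-TZVP//B3LYP-D3(BJ)/def2-SVP in the gas phase. The blind forecast of -7.0 kcal/mol for the reaction energy in electronic energy between the reactant and the product, each at its lowest located minimum at ωB97M-V/def2-TZVP//B3LYP-D3(BJ)/def2-SVP in the gas phase proved 2.6 kcal/mol too low. The path carries a -6.1 kcal/mol reaction energy in electronic energy between the minima at the two ends of the path at ωB97M-V/def2-TZVP//B3LYP-D3(BJ)/def2-SVP in the gas phase. It also carries a -7.6 kcal/mol reaction energy in electronic energy between the minima at the two ends of the path at B3LYP-D3(BJ)/def2-SVP in the gas phase.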